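`C=[C:4](C)/[C:7]([OH:2])=[C:9](\C)N`

A: Start with the ring of three atoms that the reacting centres make at the saddle point: C4, C7 and C9. All the bond changes of this step run through them.

B: Draw the reactant for me.

A: It is `C=[C:4](C)/[C:7]([OH:2])=[C:9](\C)N`. C7 carries the hydroxyl oxygen O2 and is double-bonded to C9, which bears a methyl group and the amino group. C4 is the inner carbon of the isopropenyl group, and it hangs on C7.

B: And the product?

A: `[H]/[O+:2]=[C-:7]/[C:9](C)(N)[C:4](=C)C`. The isopropenyl group has moved over by one position. C9-C4 forms and C7-C4 breaks. C9 now has four single bonds: to the methyl group, to nitrogen, to C4 and to C7.

B: So C7 is left with two neighbours only, C9 and O2.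

A: Yes. As drawn, C7-C9 drops to a single bond and C7-O2 rises to a double bond, with a formal negative charge on C7 and a formal positive charge on O2, which keeps its hydrogen.

B: Then the migrating carbon touches both ends of the old double bond at the saddle point, which is your ring. Where do the geometries come from?

A: The saddle point and the two minima beside it were optimised at B3LYP-D3(BJ)/def2-SVP. The other levels are single points on those structures.

B: Before any energy, give me the convention.

A: For everything that comes now, the level is B3LYP-D3(BJ)/def2-SVP in the gas phase and the energies are given in electronic energy, unless something else is named; a barrier is counted from the minimum at the reactant end of the path.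

B: Two questions, then. How high is the climb for this shift? And how much does that number move when the level changes?

A: On the height, the calculation gives a 66.3 kcal/mol barrier in electronic energy above the minimum at the reactant end of the path at B3LYP-D3(BJ)/def2-SVP in the gas phase.

B: And with the functional and the basis set exchanged, one level after another?

A: For the whole row, with the saddle point and the minima on both sides kept as optimised at B3LYP-D3(BJ)/def2-SVP, the barrier in electronic energy above the minimum at the reactant end of the path in the gas phase comes to 66.9 kcal/mol at B3LYP/def2-SVP, 64.4 kcal/mol at M06-2X/def2-TZVP, 63.2 kcal/mol at ωB97M-V/def2-TZVP and 66.3 kcal/mol at B3LYP-D3(BJ)/def2-SVP.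

B: What of the product side, that charge-separated carbon and oxygen pair?

A: For the geometry's own level the calculation gives a reaction energy of 54.1 kcal/mol in electronic energy between the minima at the two ends of the path at B3LYP-D3(BJ)/def2-SVP in the gas phase.

B: Take the same functional stripped of its correction.

A: That gives a reaction energy of 55.3 kcal/mol in electronic energy between the minima at the two ends of the path at B3LYP/def2-SVP//B3LYP-D3(BJ)/def2-SVP in the gas phase.

B: Then the two triple-zeta levels.

A: The calculation gives a reaction energy of 51.4 kcal/mol in electronic energy between the minima at the two ends of the path at M06-2X/def2-TZVP//B3LYP-D3(BJ)/def2-SVP in the gas phase, and after it a reaction energy of 48.4 kcal/mol in electronic energy between the minima at the two ends of the path at ωB97M-V/def2-TZVP//B3LYP-D3(BJ)/def2-SVP in the gas phase.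

B: Back to the barrier. What does the dispersion term itself do to it?

A: According to the calculation, at B3LYP-D3(BJ)/def2-SVP, in electronic energy, the D3(BJ) dispersion term moves the barrier, counted from the minimum at the reactant end of the path, by 0.6 kcal/mol, which counts as about the same.

B: And the shifts against the geometry's own level, in the same order?

A: Going from B3LYP-D3(BJ)/def2-SVP to M06-2X/def2-TZVP//B3LYP-D3(BJ)/def2-SVP, in electronic energy in the gas phase, lowers the barrier, counted from the minimum at the reactant end of the path, by 1.9 kcal/mol.

B: And the other one?

A: Going from B3LYP-D3(BJ)/def2-SVP to ωB97M-V/def2-TZVP//B3LYP-D3(BJ)/def2-SVP, in electronic energy in the gas phase, lowers the barrier, counted from the minimum at the reactant end of the path, by 3.1 kcal/mol.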